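In the labelled reaction `C[B:4](C)[O:3][CH:8]=[CH2:1].Fc1cc(F)cc([CH:5]=[O:7])c1>>C[B:4](C)[O:7][C@H:5](c1cc(F)cc(F)c1)[CH2:1][CH:8]=[O:3]`, the bonds to be made are C1-C5 and B4-O7, and the bond to be broken is O3-B4. The step drawn here, read from left to right, is an aldol addition of a boron enolate to an aldehyde over a ring of six in which boron passes from the enolate's oxygen to the aldehyde's. The enolate partner, `[CH2:1]=[CH:8][O:3][B:4](C)C`, is a small molecule with a terminal carbon-carbon double bond, C1-C8. C1 is a methylene end carrying two hydrogens, and C8 carries one hydrogen and O3. O3 is bonded to B4, and B4 bears two methyl groups. The aldehyde partner, `[O:7]=[CH:5]c1cc(F)cc(F)c1`, has its carbonyl group in C5 and O7. C5 carries one hydrogen and a benzene ring, and that ring bears a fluorine atom at each of the two positions meta to C5. The product side holds a single molecule, `C[B:4](C)[O:7][C@@H:5]([CH2:1][CH:8]=[O:3])c1cc(F)cc(F)c1`, an open chain that runs from O3 through C8, C1 and C5 to O7 and ends at B4. In this molecule C1-C5 is a new bond that links the enolate's methylene end to the former carbonyl carbon, and B4-O7 is a new bond to the former carbonyl oxygen, while O3-B4 is lost. C8-O3 rises to a double bond, and C8 is now an aldehyde carbon with one hydrogen. C1-C8 drops to a single bond, and C1 is a methylene group between C5 and C8. O7-C5 drops to a single bond. C5 now carries four different groups, namely hydrogen, the fluorinated ring, O7 and C1, and the product is drawn with one defined configuration at this centre. The two levels differ in how the energy is computed, not in the structures: the geometries are those of B3LYP-D3(BJ)/def2-SVP; each reaction energy is taken between the separate, relaxed molecules of the two sides; electronic energies in the gas phase are used throughout. At B3LYP-D3(BJ)/def2-SVP this step's reaction energy is -25.3 kcal/mol; at B3LYP-D3(BJ)/def2-TZVP it is -20.6 kcal/mol: the reaction energy shifts by +4.7 kcal/mol. Over 70 counted steps of this class, the shift has a median of +5.0 kcal/mol, eight of ten from +4.2 kcal/mol to +5.8 kcal/mol; this step, one of those counted, lies inside that span. With a further step of this class in hand, the class's rule gives that step's reaction energy at B3LYP-D3(BJ)/def2-TZVP as the one at B3LYP-D3(BJ)/def2-SVP plus 5.0 kcal/mol; 0.8 kcal/mol is the margin, that span's farthest reach from its median; it is the shift's spread that the margin measures: how near either level comes to the true value is another matter. On this step: -25.3 kcal/mol plus 5.0 kcal/mol gives -20.3 kcal/mol, where B3LYP-D3(BJ)/def2-TZVP gives -20.6 kcal/mol; the difference, 0.3 kcal/mol, is inside the margin; without the median shift the two values lie 4.7 kcal/mol apart.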